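Student: What happens, bond by bond, when this aminofuran closes across its own ring, and how high is the climb?

Start with what the drawing shows. The reactant `C[c:4]1o[c:3](N)[c:5](C)[cH:7]1` is a five-membered ring holding one oxygen. The two carbons next to that oxygen are C3 and C4. C3 carries the amino group, C4 carries a methyl group. C5, the neighbour of C3, carries the other methyl group, and C7 has only a hydrogen. In the product `C[C:4]12O[C:3]1(N)[C:5](C)=[CH:7]2` a new bond C3-C4 forms across the ring, so the oxygen now sits in a three-membered ring with these two carbons, and C3, C4, C5 and C7 make up a four-membered ring. The one carbon-carbon double bond drawn in the product stands between C5 and C7. No atom leaves and none arrives.

A forecaster who saw only these structures reasoned as follows. The forecaster argued that the reactant would give up all the delocalization of its ring. It reasoned that the fused bicyclic product should be costly to build, so the step should run strongly endothermic. From this the forecaster concluded that the saddle point should lie close to the product, that is, late. The forecaster thought the amino and methyl groups might trim the barrier somewhat but could not alter its character. The forecaster pictured the bond formation and the loss of delocalization as one continuous motion, so the path should have one stage with no intermediate.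

Now follow the computed path from the reactant end. Two conventions are needed: the level is B3LYP-D3(BJ)/def2-SVP in the gas phase and the energies are given in electronic energy, unless something else is named; a barrier is counted from the minimum at the reactant end of the path. Also, by bond order is meant the Wiberg bond order in the IAO basis.

The thing to watch is the distance across the ring between the two carbons beside the oxygen. On the way up, at 24% of the stretch of the path in which the bonds change the electronic energy at B3LYP-D3(BJ)/def2-SVP in the gas phase is 90.4 kcal/mol above the minimum at the reactant end of the path, with C3-C4 at 1.91 Å (bond order 0.31). Where is the top? The calculation finds that the transition state lies at 32% of the stretch of the path in which the bonds change. On its position, the blind forecast that the transition state would be late does not hold: judged by how far the bond changes have come, the transition state is early.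

The height of that top is a 90.6 kcal/mol barrier in electronic energy above the minimum at the reactant end of the path at B3LYP-D3(BJ)/def2-SVP in the gas phase. A single-point energy on the same geometries yields an 89.6 kcal/mol barrier in electronic energy above the minimum at the reactant end of the path at ωB97M-V/def2-TZVP//B3LYP-D3(BJ)/def2-SVP in the gas phase. As to the height, the blind forecast of 68.0 kcal/mol for the barrier in electronic energy above the minimum at the reactant end of the path at B3LYP-D3(BJ)/def2-SVP in the gas phase came out 22.6 kcal/mol too low.

Beyond the top, look again at the same pair of carbons, now close to the product end: at 93% of the stretch of the path in which the bonds change the electronic energy at B3LYP-D3(BJ)/def2-SVP in the gas phase is 75.3 kcal/mol above the minimum at the reactant end of the path, with C3-C4 at 1.51 Å (bond order 0.85).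

What remains is the shape of the whole profile. The blind forecast that the path would run in one stage holds: the path has a single stage.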